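The bonds to be made and broken are those of `CO[C:9]([O:4][CH2:2][C:1](C)=[CH2:5])=[S:8]>>CO[C:9](=[O:4])[S:8][CH2:5][C:1](C)=[CH2:2]`: S8-C5 forms and O4-C2 breaks.

The step drawn here, read from left to right, is a [3,3] rearrangement of an O-allylic thiono compound to the S-allylic thiolo compound, drawn as one step.

What stands on the left? It is a thiocarbonyl compound: C9 is double-bonded to S8 and single-bonded to O4, and O4 carries a chain of three carbons, C2, C1 and C5, with the double bond between C1 and C5.

What stands on the right? It is a carbonyl compound: C9 is double-bonded to O4 and single-bonded to S8, and S8 carries a chain of three carbons in the reverse order, C5, C1 and C2, with the double bond between C1 and C2.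

What else sits at the reacting atoms? C9 bears a methoxy group and C1 bears a methyl group, on either side. C2 and C5 are methylene carbons.

The energies are electronic, in the gas phase; each reaction energy is taken between the reactant and the product, each at its lowest located minimum; only the level of the energy changes: the geometries are those of B3LYP-D3(BJ)/def2-SVP.

For this step the calculation gives a reaction energy of -14.2 kcal/mol at M06-2X/def2-TZVP and of -15.6 kcal/mol at ωB97M-V/def2-TZVP; that is a shift of -1.4 kcal/mol.

Within the class, over 344 counted steps, the median shift is -1.4 kcal/mol and eight of ten fall between -1.8 kcal/mol and -1.1 kcal/mol; among those counted, this step lies inside that span.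

Given a further step of the class, the class's rule gives its reaction energy at ωB97M-V/def2-TZVP as the one at M06-2X/def2-TZVP less 1.4 kcal/mol, allowing 0.4 kcal/mol (how far the span above reaches from its median); that margin is on the change of level alone.

Worked on this step, -14.2 kcal/mol less 1.4 kcal/mol makes -15.6 kcal/mol: the value at ωB97M-V/def2-TZVP, to the tenth.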